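`C=C[C:3]1(C)[O:1][O:5]1`

Two things happen at C3 in this step: C3-O5 breaks, and C3-O1 rises to a double bond. The whole change is `C=C[C:3]1(C)[O:1][O:5]1>>C=C/[C:3](C)=[O+:1]\[O-:5]`.

The starting material `C=C[C:3]1(C)[O:1][O:5]1` is a three-membered ring made of C3, O1 and O5. C3 also carries a methyl group and a vinyl group, and both stay where they are. O1 and O5 are joined to each other at the start and are still joined at the end. In the ring each oxygen is bonded to C3. In the product `C=C/[C:3](C)=[O+:1]\[O-:5]` only O1 still is. O5 hangs on O1 alone and is drawn with a negative formal charge, while O1 is drawn with a positive one. So the ring is opened at one of its carbon-oxygen bonds, the chain of C3, O1 and O5 is left open, and no atom leaves the molecule.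

For someone who wants to use such a number, the questions are plain ones. How high is the barrier for opening this ring? How much does the answer depend on the level that is asked? And what does the opened form cost against the ring?

A word on conventions has to come ahead of any energy: barriers are counted from the minimum at the reactant end of the path; unless something else is named they are given in electronic energy, in the gas phase, at B3LYP-D3(BJ)/def2-SVP. The saddle point and the two minima were optimised there, and each further level is a single point on those structures.

On the height of the barrier, with the saddle point and the minima on both sides kept as optimised at B3LYP-D3(BJ)/def2-SVP, the barrier in electronic energy above the minimum at the reactant end of the path in the gas phase comes to 39.5 kcal/mol at B3LYP-D3(BJ)/def2-SVP, 39.8 kcal/mol at B3LYP/def2-SVP, 47.5 kcal/mol at M06-2X/def2-TZVP and 43.7 kcal/mol at ωB97M-V/def2-TZVP.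

Next comes the cost of the opened form against the ring. The geometry's own level yields a reaction energy in electronic energy between the minima at the two ends of the path at B3LYP-D3(BJ)/def2-SVP in the gas phase that comes to 13.4 kcal/mol. With the dispersion term left out, the calculation has a reaction energy in electronic energy between the minima at the two ends of the path at B3LYP/def2-SVP//B3LYP-D3(BJ)/def2-SVP in the gas phase that comes to 13.7 kcal/mol. The third level in the series returns a reaction energy in electronic energy between the minima at the two ends of the path at M06-2X/def2-TZVP//B3LYP-D3(BJ)/def2-SVP in the gas phase that comes to 22.3 kcal/mol. The fourth returns a reaction energy in electronic energy between the minima at the two ends of the path at ωB97M-V/def2-TZVP//B3LYP-D3(BJ)/def2-SVP in the gas phase that comes to 21.0 kcal/mol.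

What remains is the distance of each barrier from the one at the geometry's own level, taken in the same order. As for the dispersion term, at B3LYP-D3(BJ)/def2-SVP, in electronic energy, the D3(BJ) dispersion term moves the barrier, counted from the minimum at the reactant end of the path, by 0.3 kcal/mol, which counts as about the same. For the third level, set against B3LYP-D3(BJ)/def2-SVP, M06-2X/def2-TZVP//B3LYP-D3(BJ)/def2-SVP raises the barrier, counted from the minimum at the reactant end of the path, by 8.1 kcal/mol, both in electronic energy in the gas phase. For the fourth, set against B3LYP-D3(BJ)/def2-SVP, ωB97M-V/def2-TZVP//B3LYP-D3(BJ)/def2-SVP raises the barrier, counted from the minimum at the reactant end of the path, by 4.3 kcal/mol, both in electronic energy in the gas phase.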